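`Br[C:6]([CH:9]=[CH2:2])=[CH2:5].CC[CH:4]=[O:3]>>CC[C@H:4]1[CH2:5][C:6](Br)=[CH:9][CH2:2][O:3]1`

`Br[C:6]([CH:9]=[CH2:2])=[CH2:5].C1CC1[CH:4]=[O:3]>>Br[C:6]1=[CH:9][CH2:2][O:3][C@@H:4](C2CC2)[CH2:5]1`

One class holds both reactions shown: taken from left to right as drawn, either one is a hetero-Diels-Alder reaction of a diene with a heterodienophile.

Both reactions start from the same diene, with its bromine on C6, and both end in the same kind of ring. On the left-hand side of each stand two separate molecules: that diene, whose chain runs C5, C6, C9, C2 with a double bond at each end, and an aldehyde, whose carbon C4 carries a double bond to O3. On the right-hand side of each stands one molecule, a six-membered ring made up of O3, C4, C5, C6, C9 and C2. The right-hand side has two bonds that the left-hand side lacks: C5-C4 forms and C2-O3 forms. C4-O3 drops to a single bond, as do C5-C6 and C9-C2, and C6-C9 rises to a double bond. No atom leaves either molecule. The one group changed is the substituent on C4: an ethyl group in the ethyl member, a cyclopropyl group in the cyclopropyl member. On the left-hand side this group sits on the aldehyde carbon. On the right-hand side it sits on the ring carbon between O3 and C5. On both sides, then, it stands directly on an atom whose bonds change.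

Neither kind of energy has structures of its own: structures and harmonic frequencies are those of B3LYP-D3(BJ)/def2-SVP; one definition serves both members: right-hand side less left-hand side, taken between the separate, relaxed molecules of the two sides; reaction energies are ranked with their signs, the more negative being the lower, and not ranked at 1.0 kcal/mol or less apart; the level B3LYP-D3(BJ)/def2-SVP and the gas phase are common to the four reaction energies; in the free energies the temperature is 298.15 K and each molecule is an ideal gas at 1 atm; a product that is one molecule has less free motion than the two reactants had, and only the free energy counts that loss of entropy.

In electronic energy the ethyl member shows a reaction energy of -27.7 kcal/mol, the cyclopropyl member one of -25.5 kcal/mol: a difference of 2.2 kcal/mol, and the ethyl member lies lower.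

For the reaction energy in free energy the calculation returns -8.5 kcal/mol for the ethyl member and -6.5 kcal/mol for the cyclopropyl member; the ethyl member's reaction energy is the lower of the two, by 2.0 kcal/mol.

On paper, the cyclopropyl member's reaction forwards and the ethyl member's backwards add up to an exchange, whose energy is the cyclopropyl member's reaction energy less the ethyl member's.

As the kind of energy changes, the ethyl member's reaction energy shifts by +19.2 kcal/mol, the cyclopropyl member's by +19.0 kcal/mol; with its sign, the difference is +2.2 kcal/mol before and +2.0 kcal/mol after the change, 0.2 kcal/mol apart.

The count for this class covers 479 pairs built from 470 reactions: the median sizes are 18.9 kcal/mol for the shift of a reaction energy and 0.3 kcal/mol for the change of a difference; in eight pairs out of ten the change stays at 0.7 kcal/mol or less; for the 337 pairs that can be ranked in electronic energy, the ranking in free energy is the same in 317, reversed in none and too close to call in 20; this pair is part of that count.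

For a pair of the class that was not counted, no correction is applied: the difference in electronic energy is taken over in free energy, and eight times out of ten that misses by 0.7 kcal/mol or less; the lower member stays the lower in 317 of 337 pairs that can be ranked; the 0.3 kcal/mol of a difference compares with 18.9 kcal/mol for a reaction energy on its own: at least double; what is measured is the change of the kind of energy, not the error of the harmonic treatment.

Held against that rule, this pair's difference changes by 0.2 kcal/mol, within the rule's 0.7 kcal/mol; the ethyl member stays the lower member, in electronic energy and in free energy.

How often such an estimate holds was counted on some computed cases of the class; for further cases it may hold less often.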